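Which bonds have to be made and which have to lose order in `CC(=O)[CH:3]=[N+:5]=[N-:4].CS(=O)(=O)/[N:6]=[CH:7]/C>>CC(=O)[C@@H:3]1[N:5]=[N:4][N:6](S(C)(=O)=O)[C@@H:7]1C`, and what does the calculation give for its barrier?

The step drawn here, read from left to right, is a 1,3-dipolar cycloaddition of a diazo compound to an imine.

C3-C7 and N4-N6 have to be made: these are the two new bonds, and the step breaks no bond outright. C3-N5 drops to a single bond, and C7-N6 drops to a single bond. N5-N4 is drawn as a double bond on both sides of the arrow.

The diazo compound `CC(=O)[CH:3]=[N+:5]=[N-:4]` supplies three of the reacting atoms. C3 carries one hydrogen and an acetyl group and is double-bonded to N5, which bears the formal positive charge. N5 is double-bonded to the terminal atom N4, which bears the formal negative charge. The imine `CS(=O)(=O)/[N:6]=[CH:7]/C` supplies the other two. C7 carries one hydrogen and a methyl group and is double-bonded to N6, and N6 carries a methanesulfonyl group. The methyl and the sulfonyl group are drawn trans across that double bond.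

C3 and N4 are the two ends of the diazo unit; C7 and N6 are the two ends of the imine unit. Carbon meets carbon and nitrogen meets nitrogen. At the saddle point the reacting atoms form a ring of five atoms, and the acetyl carbonyl group there is s-cis to the C3-N5 bond.

The product has a new ring of five atoms, running C3, N5, N4, N6, C7, and it carries no formal charges. C3 now bears the acetyl group and one hydrogen, C7 the methyl group and one hydrogen, and N6 the sulfonyl group; C3 and C7 are each drawn with a defined configuration.

Electronic energies in the gas phase, barriers from the separated molecules; both levels on geometries from B3LYP-D3(BJ)/def2-SVP.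

This step's barrier is 11.4 kcal/mol at B3LYP-D3(BJ)/def2-SVP and 16.2 kcal/mol at B3LYP-D3(BJ)/def2-TZVP: it moves by +4.8 kcal/mol.

In its class, 54 steps computed alike, the same change comes to +3.3 kcal/mol in the median and to between +2.3 kcal/mol and +4.9 kcal/mol in eight of ten: this step lies inside that span.

For a next step of this class computed alike: add the class's median to the barrier at B3LYP-D3(BJ)/def2-SVP and allow for 1.6 kcal/mol: in eight of ten or more of these steps the sum lay that near the barrier at B3LYP-D3(BJ)/def2-TZVP.

This step's own sum, 14.7 kcal/mol, misses its barrier at B3LYP-D3(BJ)/def2-TZVP by 1.5 kcal/mol: within the allowance; taken as it is, the barrier at B3LYP-D3(BJ)/def2-SVP misses that at B3LYP-D3(BJ)/def2-TZVP by 4.8 kcal/mol; this step is one of the 54 steps counted.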